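`C#[C:9][C:7](=O)[NH:6][C:8](C)=O`

Both reactants carry the same chain: a terminal ethynyl group whose inner carbon C9 is bonded to the carbonyl carbon C7, then the nitrogen N6 with its hydrogen, then a second carbonyl carbon C8. The methyl member is `C#[C:9][C:7](=O)[NH:6][C:8](C)=O` and the amino member is `C#[C:9][C:7](=O)[NH:6][C:8](N)=O`. The one group that varies sits directly on C8, an atom that takes part in two of the changing bonds. In the drawn reaction `C#[C:9][C:7](=O)[NH:6][C:8](C)=O>>C#[C:9][C:8](C)=O.O=[C:7]=[NH:6]` the bond C8-C9 forms, C7-C9 breaks and N6-C8 breaks. The reacting atoms C7, C9, C8 and N6 form a ring of four atoms at the transition state. The products are an alkynyl carbonyl compound, `C#CC(C)=O` or `C#CC(N)=O`, and the fragment `N=C=O`, which is common to both members.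

From the structures one would expect the group on C8 to decide the comparison. The forecaster reasoned that a methyl group donates only weakly, so that C8 would stay electrophilic toward the incoming C9. It reasoned that an amino group would donate strongly into the carbonyl group and would deactivate C8. The forecaster thought that the amino member would have to give up part of that stabilisation as C8 bonds to C9. The part made of C7 and N6 was expected to discriminate nothing, since the forecaster judged it identical in both members. The forecaster therefore expected the methyl member to have the lower barrier.

A word on conventions comes next: unless something else is named, an energy here is an electronic energy at B3LYP-D3/TZVP in the gas phase, and a barrier is counted from the reactant as the data set optimised it on its own. The energies are the RGD1 data set's own, at B3LYP-D3/TZVP; the set assigned each saddle point to its reaction with a trained classifier and reports no path followed from any of them at a DFT level; bond orders and charges are ours, at B3LYP-D3(BJ)/def2-SVP on the data set's geometries. On which member lies below the other, the blind forecast that the methyl member would have the lower barrier holds: the barrier in electronic energy at B3LYP-D3/TZVP in the gas phase (above the reactant as the data set optimised it on its own) for the methyl member, 68.7 kcal/mol, is lower than that for the amino member, 79.3 kcal/mol. As for the size of the separation, the blind forecast of 4.0 kcal/mol for the gap by which the methyl member would lie below the other, both barriers taken in electronic energy at B3LYP-D3/TZVP in the gas phase (above the reactant as the data set optimised it on its own), came out 6.6 kcal/mol too small. Stated from one member to the other, the barrier in electronic energy at B3LYP-D3/TZVP in the gas phase (above the reactant as the data set optimised it on its own) of the amino member lies 10.6 kcal/mol above that of the methyl member. Where the step finishes in energy is the next question, and the calculation finds that the reaction energy in electronic energy at B3LYP-D3/TZVP in the gas phase (between the molecules of the two sides, each as the data set optimised it on its own) for the methyl member, 19.0 kcal/mol, and that for the amino member, 19.6 kcal/mol, are about the same.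

Now the two saddle points, bond by bond. The varied group stands on C8. The bond to ask about at once is N6-C8, and in the optimised structures N6-C8 at the transition state of the methyl member, 2.04 Å, is shorter than that bond at the transition state of the amino member, 2.19 Å. The other bond at C8 is C8-C9: C8-C9 at the transition state of the amino member, 1.82 Å, is longer than that bond at the transition state of the methyl member, 1.73 Å. Within the methyl member C8-C9 at the transition state of the methyl member, 1.73 Å, and C7-C9, 1.75 Å, are about the same, whereas within the amino member C8-C9 at the transition state of the amino member, 1.82 Å, is longer than C7-C9, 1.60 Å.

For the degree of change, bond orders are Wiberg bond orders in the IAO basis, at B3LYP-D3(BJ)/def2-SVP on the data set's geometries. In the methyl member N6-C8 is further along than C7-C9 at the transition state of the methyl member. In the amino member C8-C9 is further along than C7-C9 at the transition state of the amino member, and at the transition state of the amino member, N6-C8 is further along than C7-C9. Averaged over the bonds, the mean share of their change in bond order that the three forming and breaking bonds have made at the transition state of the amino member, 51%, is smaller than that at the transition state of the methyl member, 58%. Regarding the evenness of the changes, the synchronicity at the transition state of the methyl member, 0.88, is larger than that at the transition state of the amino member, 0.73. In position, the transition state is central in both members.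

There remains C7-C9, the bond that does not touch C8, where C7-C9 at the transition state of the methyl member, 1.75 Å, is longer than that bond at the transition state of the amino member, 1.60 Å. How does this distance go with the barrier in the pair? In this pair the lower barrier in electronic energy at B3LYP-D3/TZVP in the gas phase goes with the longer C7-C9 distance at the transition state.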